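Look at the starting ring, `C[c:3]1[o:9][cH:4][n:6][cH:8]1`, as drawn. It is a five-membered ring holding one oxygen, O9, and one nitrogen, N6. C3 carries a methyl group and is bonded to O9 and to C8. C4 carries a hydrogen and sits between O9 and N6. C8, also with a hydrogen, links N6 to C3. Now look at the product, `C[C:3](=[O:9])[CH:8]1[N:6]=[CH:4]1`. What has happened? C4-O9 breaks and C4-C8 forms, so C4, N6 and C8 make up a three-membered ring. C3 stays outside that ring with its methyl group and O9, drawn now as a carbonyl, so an acetyl group hangs on C8. The reacting atoms C3, C8, C4 and O9 form a ring of four atoms at the transition state.

What would you expect from the structures alone? The forecaster reasoned that the delocalised five-membered ring is given up for a small ring with a carbon-nitrogen double bond, and it reasoned that this is a poor trade in energy. The forecaster concluded that the product should lie high above the reactant, so the transition state should be late. The forecaster argued that the ring has to be opened at C4-O9 before C4 could pivot toward C8. It pictured opening and then closure as two distinguishable stages over a single saddle. From the lost delocalisation and the cost of the small ring the forecaster guessed a high barrier.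

Now walk the path from the reactant end. Two conventions come with us. On energies, barriers are counted from the minimum at the reactant end of the path; unless something else is named they are given in electronic energy, in the gas phase, at B3LYP-D3(BJ)/def2-SVP. On the bonds, bond orders are Wiberg bond orders in the IAO basis and charges are IAO charges.

Where do the atoms stand at the start of the stretch? Keep your eye on the distance across the ring from C4 to C8 and on the bond from C4 to O9. In the calculation, 2% into the stretch of the path in which the bonds change, the electronic energy at B3LYP-D3(BJ)/def2-SVP in the gas phase stands at 9.4 kcal/mol above the minimum at the reactant end of the path; C4-C8 is 2.13 Å long (bond order 0.04), C4-O9 is 1.51 Å long (0.98).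

What should you look at next? The same two contacts, this time at the top of the profile. There, 64% into that stretch the energy stands at 90.6 kcal/mol; C4-C8 is 1.92 Å long (bond order 0.38), C4-O9 is 2.12 Å long (0.26). Set the two lengths and the two bond orders beside those of the previous point and read the change off for yourself.

How high is the top? The computed profile has a barrier in electronic energy above the minimum at the reactant end of the path at B3LYP-D3(BJ)/def2-SVP in the gas phase that comes to 90.6 kcal/mol. A single-point refinement on the same geometry yields a barrier in electronic energy above the minimum at the reactant end of the path at ωB97M-V/def2-TZVP//B3LYP-D3(BJ)/def2-SVP in the gas phase that comes to 88.7 kcal/mol. On the height, then: the blind forecast of 62.0 kcal/mol for the barrier in electronic energy above the minimum at the reactant end of the path at B3LYP-D3(BJ)/def2-SVP in the gas phase came out 28.6 kcal/mol too low.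

Do the two bonds go one by one? The blind forecast that C4-O9 would change before C4-C8 along the path holds: along the path C4-O9 changes before C4-C8.

Where does the saddle sit along the way? As for its position, the forecast that the transition state would be late does not hold: judged by how far the bond changes have come, the transition state is central.

One question is left, the number of stages. The forecast that the path would run in two stages does not hold: the path has a single stage.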